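I look at the groups first. The step as drawn: `CC(=O)[C:1]#[N+:4][O-:2].O=C1C=CC(=O)N1C[CH:9]=[CH2:6]>>CC(=O)[C:1]1=[N:4][O:2][CH2:6][C@@H:9]1CN1C(=O)C=CC1=O`. C1 carries an acetyl group. N4 stands next to it, and O2 ends that chain. On the other partner, C6 is a bare methylene end. C9 carries one hydrogen and a methylene, and that methylene leads to the nitrogen of a maleimide ring.

Now the changes. C1-C9 is a new bond. O2-C6 is a new bond. Two bonds form, and the new ring runs through C1, N4, O2, C6 and C9. C9-C6 drops to a single bond. C1-N4 drops to a double bond. The step drawn here, read from left to right, is a 1,3-dipolar cycloaddition of a nitrile oxide to an alkene.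

I take the forecaster's reasoning before any number. The forecaster reasoned that the acetyl group would lower the frontier orbitals of the dipole. It judged the alkene to be unactivated, with a methylene between the double bond and the imide. The forecaster thought the filled orbital of the alkene would meet the empty orbital of the dipole. The acetyl group should help. Terminal alkenes should still be sluggish partners. The forecaster inferred its figure for the barrier from these points. For the reaction energy, the forecaster reasoned that two sigma bonds would replace two pi bonds. It expected the step to release energy, and it thought conjugation with the new carbon-nitrogen double bond would add a slight stabilisation from the acetyl group.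

Now I need an energy. Here the level is ωB97M-V/def2-TZVP//B3LYP-D3(BJ)/def2-SVP in the gas phase, energies are told in electronic energy and a barrier is measured from the separated molecules, save where something else is named. How high is the saddle point? The calculation gives an 8.3 kcal/mol barrier at ωB97M-V/def2-TZVP//B3LYP-D3(BJ)/def2-SVP in the gas phase, in electronic energy, above the separated molecules. The blind forecast of 13.0 kcal/mol for the barrier in electronic energy above the separated molecules at ωB97M-V/def2-TZVP//B3LYP-D3(BJ)/def2-SVP in the gas phase came out 4.7 kcal/mol too high.

I keep the structures and vary the method. Side by side, the barrier in electronic energy above the separated molecules in the gas phase, always with the saddle point and the minima on both sides as optimised at B3LYP-D3(BJ)/def2-SVP, comes to 2.8 kcal/mol at B3LYP-D3(BJ)/def2-SVP, 3.9 kcal/mol at PBE0-D3(BJ)/def2-SVP, 8.8 kcal/mol at ωB97X-D/6-311+G(d,p), 11.0 kcal/mol at ωB97X-D/def2-TZVP and 8.3 kcal/mol at ωB97M-V/def2-TZVP. I check each shift in turn. With B3LYP-D3(BJ)/def2-SVP as the reference, PBE0-D3(BJ)/def2-SVP//B3LYP-D3(BJ)/def2-SVP gives a barrier, counted from the separated molecules, that is 1.1 kcal/mol higher, in electronic energy in the gas phase. Next, with B3LYP-D3(BJ)/def2-SVP as the reference, ωB97X-D/6-311+G(d,p)//B3LYP-D3(BJ)/def2-SVP gives a barrier, counted from the separated molecules, that is 6.0 kcal/mol higher, in electronic energy in the gas phase. Then, with B3LYP-D3(BJ)/def2-SVP as the reference, ωB97X-D/def2-TZVP//B3LYP-D3(BJ)/def2-SVP gives a barrier, counted from the separated molecules, that is 8.2 kcal/mol higher, in electronic energy in the gas phase.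

The medium comes last. I go through four continuum models. At B3LYP-D3(BJ)/def2-SVP, in electronic energy, a conductor-like polarizable continuum model of toluene in place of the gas phase raises the barrier, counted from the separated molecules, by 1.8 kcal/mol. Next, at B3LYP-D3(BJ)/def2-SVP, in electronic energy, the SMD (solvation model based on density) continuum model of toluene in place of the gas phase raises the barrier, counted from the separated molecules, by 2.9 kcal/mol. Then, at B3LYP-D3(BJ)/def2-SVP, in electronic energy, a conductor-like polarizable continuum model of acetonitrile in place of the gas phase raises the barrier, counted from the separated molecules, by 3.3 kcal/mol. Finally, at B3LYP-D3(BJ)/def2-SVP, in electronic energy, the SMD (solvation model based on density) continuum model of acetonitrile in place of the gas phase raises the barrier, counted from the separated molecules, by 3.7 kcal/mol.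

Where does the step lead? I find a reaction energy of -41.1 kcal/mol at B3LYP-D3(BJ)/def2-SVP in the gas phase, in electronic energy, between the minima at the two ends of the path. The path shows a reaction energy of -49.9 kcal/mol at ωB97M-V/def2-TZVP//B3LYP-D3(BJ)/def2-SVP in the gas phase, in electronic energy, between the minima at the two ends of the path. The step has a reaction energy of -57.6 kcal/mol at ωB97M-V/def2-TZVP//B3LYP-D3(BJ)/def2-SVP in the gas phase, in electronic energy, between the separate, relaxed molecules of the two sides. The blind forecast of -45.0 kcal/mol for the reaction energy in electronic energy between the separate, relaxed molecules of the two sides at ωB97M-V/def2-TZVP//B3LYP-D3(BJ)/def2-SVP in the gas phase came out 12.6 kcal/mol too high.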